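`COC(=O)C[N+:7](=[CH2:8])[O-:9].C[CH:2]=[CH2:3]`

Five atoms make the ring I have to watch: C8, N7, O9, C2 and C3. Here is the step as drawn: `COC(=O)C[N+:7](=[CH2:8])[O-:9].C[CH:2]=[CH2:3]>>COC(=O)C[N:7]1[CH2:8][CH2:3][C@H:2](C)[O:9]1`.

As drawn, from left to right, this step is a 1,3-dipolar cycloaddition of a nitrone to an alkene.

I read the left side first. N7 is the middle atom of the nitrone. It carries a formal plus charge. O9 is bonded to it and carries a formal minus charge. C8 is a methylene end, double-bonded to N7. The third group on N7 is a methylene that leads to the methyl ester. That ester stands outside the ring of five. Now the alkene. C3 is its methylene end. C2 carries the methyl group and one hydrogen.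

Now the right side. C8 is bonded to C3. O9 is bonded to C2. So each end of the nitrone has found its own carbon of the alkene. The new ring runs N7, C8, C3, C2, O9, which is five atoms, and C2 is now a stereocentre. N7 and O9 carry no formal charge on this side. The ester group and the methyl group keep their places on N7's side chain and on C2.

That settles my list. Two bonds form: C8-C3 and O9-C2. C8-N7 drops to a single bond. C3-C2 drops to a single bond. The transition state is exo, with the methyl group as the reference. Along the path the bonds change in one stage.

I need two conventions now. Unless something else is named, an energy here is an electronic energy at B3LYP-D3(BJ)/def2-SVP in the gas phase and a barrier is counted from the complex of the two partners. Bond orders are Wiberg bond orders in the IAO basis.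

Now I follow the path. Where does the transition state lie? The transition state is reached at 47% of the stretch of the path in which the bonds change. There I look at C8-C3 and O9-C2: at 47% of the stretch of the path in which the bonds change, the electronic energy at B3LYP-D3(BJ)/def2-SVP in the gas phase is 11.9 kcal/mol above the complex of the two partners, with C8-C3 at 2.19 Å (bond order 0.38), O9-C2 at 2.21 Å (0.29).

How far have the two forming bonds come at that point? Early or late is judged here by the bond orders: on average the two forming bonds have come 35% of their way at the transition state (early under 40%, late over 60%), which makes it early; the place on the way, in per cent of the stretch, is a second measure.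

How high is the barrier? The calculation gives an 11.9 kcal/mol barrier at B3LYP-D3(BJ)/def2-SVP in the gas phase, in electronic energy, above the complex of the two partners. Beside it stands a 14.8 kcal/mol barrier at ωB97M-V/def2-TZVP//B3LYP-D3(BJ)/def2-SVP in the gas phase, in electronic energy, above the complex of the two partners.

Then I look at C8-C3 and O9-C2 again: at 77% of the stretch of the path in which the bonds change, the electronic energy at B3LYP-D3(BJ)/def2-SVP in the gas phase is 2.5 kcal/mol below the complex of the two partners, with C8-C3 at 1.77 Å (bond order 0.83), O9-C2 at 1.92 Å (0.64).

The path goes on beyond the point at 77% of that stretch: the energy there is still 25.6 kcal/mol above the minimum at the product end of the path. The step as computed has a -28.1 kcal/mol reaction energy at B3LYP-D3(BJ)/def2-SVP in the gas phase, in electronic energy, between the minima at the two ends of the path.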